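In `C[N+:7](=[CH2:9])[N-:5]C(=O)C(F)(F)F.[CH:8]#[CH:2]>>C[N:7]1[CH2:9][CH:8]=[CH:2][N:5]1C(=O)C(F)(F)F` the bonds to be made are C9-C8 and N5-C2; C9-N7 drops to a single bond, and the triple bond C8-C2 drops to a double bond. As drawn, from left to right, this step is a 1,3-dipolar cycloaddition of an azomethine imine to an alkyne. The azomethine imine `[CH2:9]=[N+:7](C)[N-:5]C(=O)C(F)(F)F` offers a chain of three atoms, C9, N7 and N5, with a formal positive charge on N7 and a formal negative charge on N5. C9 is a methylene end, double-bonded to N7. N7 also carries a methyl group, and N5 carries a trifluoroacetyl group through its carbonyl carbon. The partner `[CH:8]#[CH:2]` is ethyne, the unsubstituted alkyne, in which C8 and C2 each bear one hydrogen. The product `C[N:7]1[CH2:9][CH:8]=[CH:2][N:5]1C(=O)C(F)(F)F` contains a new five-membered ring, closed by C9-C8 and N5-C2. In this ring N7 and N5 are adjacent and neutral, each with three single-bonded neighbours, and C9 is a ring methylene between N7 and C8.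

Gas phase, electronic energies, barriers from the separated molecules; the geometries come from B3LYP-D3(BJ)/def2-SVP. At B3LYP/def2-SVP this step's barrier is 11.7 kcal/mol, at B3LYP-D3(BJ)/def2-SVP 5.4 kcal/mol: a move by -6.3 kcal/mol. The class's own record, 54 steps computed alike: a median move of -7.6 kcal/mol, eight of ten from -9.3 kcal/mol to -6.8 kcal/mol: this step lies over the upper end of that span. For a next step computed alike expect the barrier at B3LYP-D3(BJ)/def2-SVP within 1.7 kcal/mol of its barrier at B3LYP/def2-SVP plus the class's median: it held in eight of ten or more of these steps. This step's own barriers, 11.7 kcal/mol at B3LYP/def2-SVP and 5.4 kcal/mol at B3LYP-D3(BJ)/def2-SVP, differ by 6.3 kcal/mol; adding the median gives 4.1 kcal/mol and leaves 1.3 kcal/mol: within the allowance; the allowance is the greater distance from the median to an end of the span, so a step past the end nearer the median may still lie within it. This step belongs to the 54 steps counted.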